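Notes to self, reading `[F:7][C:9][F:6].CC(C)(C1OCCO1)[C:1]#[CH:2]>>CC(C)(C1OCCO1)[C:1]1=[CH:2][C@:9]1([F:7])[F:6]`: start with what sits at the reacting atoms. C9 bears F7 and F6 and nothing else. C2 is the terminal alkyne carbon of `[CH:2]#[C:1]C(C)(C)C1OCCO1` and bears one hydrogen. C1, the other end of the triple bond, bears a quaternary carbon. As drawn, from left to right, this step is an addition of a singlet carbene to an alkyne (a cyclopropene forms). That quaternary carbon also carries two methyl groups and the acetal carbon of a five-membered ring with two oxygens. The drawing has two bonds forming, C9-C2 and C9-C1, and both end on the same carbon, C9. C2-C1 is drawn triple on the left and double on the right. What is new in `CC(C)([C:1]1=[CH:2][C:9]1([F:7])[F:6])C1OCCO1` is a three-membered carbon ring, with C2-C1 as its double bond. In that ring, C9 is the saturated corner with both fluorines, C2 is a ring alkene carbon with its hydrogen, and C1 is a ring alkene carbon with the quaternary substituent.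

Gas phase, electronic energies, barriers from the separated molecules; the geometries come from B3LYP-D3(BJ)/def2-SVP. This step's barrier is 5.3 kcal/mol at B3LYP-D3(BJ)/def2-SVP and 8.2 kcal/mol at B3LYP-D3(BJ)/def2-TZVP: it moves by +2.9 kcal/mol. That move has a median of +2.9 kcal/mol in its class (82 steps computed alike) and runs from +2.0 kcal/mol to +3.5 kcal/mol in eight of ten: this step lies inside that span. Take the barrier at B3LYP-D3(BJ)/def2-SVP of a next step computed alike and add the median of its class; the barrier at B3LYP-D3(BJ)/def2-TZVP should lie within 0.9 kcal/mol of that: of the steps counted, eight of ten or more bear that out. With nothing added this step's barriers at B3LYP-D3(BJ)/def2-SVP and at B3LYP-D3(BJ)/def2-TZVP lie 2.9 kcal/mol apart; once the median is added the distance is 0.0 kcal/mol (the sum: 8.2 kcal/mol): within the allowance. This step is itself among the 82 steps counted.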